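Which bonds change in this step, and how high is its barrier?

Two bonds have to be made in `CO[C:1]([CH:4]=[CH2:6])=[CH2:5].C[C:8](c1ccccc1)=[S:2]>>CO[C:1]1=[CH:4][CH2:6][C@:8](C)(c2ccccc2)[S:2][CH2:5]1`: C6-C8 and C5-S2. As drawn, from left to right, this step is a hetero-Diels-Alder reaction of a diene with a thiocarbonyl compound. The diene `[CH2:6]=[CH:4][C:1](=[CH2:5])OC` is a chain of four carbons, C5, C1, C4 and C6, with its double bonds at C1-C5 and C6-C4. Its two ends, C5 and C6, are methylene carbons. The inner carbon C1 bears a methoxy group through oxygen, and the inner carbon C4 bears one hydrogen. The thiocarbonyl compound `C[C:8](=[S:2])c1ccccc1` has C8 doubly bonded to S2, and C8 also bears a methyl group and a phenyl ring. As drawn, S2 joins C5, the methylene end on the methoxy-bearing carbon, and C8 joins C6, the methylene end on the carbon with the hydrogen. C8-S2 drops to a single bond. C1-C5 drops to a single bond, C6-C4 drops to a single bond, and C4-C1 rises to a double bond. The product `CO[C:1]1=[CH:4][CH2:6][C@:8](C)(c2ccccc2)[S:2][CH2:5]1` holds a new six-membered ring of five carbons and one sulfur, closed by the bonds C6-C8 and C5-S2. In it, S2 is a ring sulfide between C5 and C8, C8 is a stereocentre bearing methyl, phenyl, S2 and C6, and the methoxy group now stands on the ring double bond C4-C1.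

On geometries from B3LYP-D3(BJ)/def2-SVP throughout: electronic energies in the gas phase, with barriers from the separated molecules. Between M06-2X/def2-TZVP and ωB97M-V/def2-TZVP this step's barrier moves by +1.0 kcal/mol: from 13.3 kcal/mol to 14.3 kcal/mol. The median move among 148 steps of its class computed alike is +0.6 kcal/mol; eight of ten moves range from -0.5 kcal/mol to +1.2 kcal/mol: this step lies inside that span. The class's median move, +0.6 kcal/mol, is smaller than the allowance, so it is the allowance that counts; on a next step computed alike the M06-2X/def2-TZVP barrier and the class's median together estimate the barrier that ωB97M-V/def2-TZVP would give, allowance 1.1 kcal/mol: for eight of ten or more of the counted steps the allowance was enough. If nothing is added, this step's barrier at M06-2X/def2-TZVP is 1.0 kcal/mol off the one at ωB97M-V/def2-TZVP; counting the median in, the sum is 13.9 kcal/mol, the distance 0.4 kcal/mol: within the allowance. The 148 steps counted do not include this step.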